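`C[N+:8](C)([O-:5])[CH2:9][C:6]#[C:2]c1ccco1`

Note to self, start from the drawing. N8 carries two methyl groups, the oxygen O5 and the methylene carbon C9; the formal plus charge stands on N8 and the formal minus on O5. C9 is bonded to C6, one end of the carbon-carbon triple bond. The other end, C2, bears a furan ring, attached through the ring carbon next to the ring oxygen. The step as drawn: `C[N+:8](C)([O-:5])[CH2:9][C:6]#[C:2]c1ccco1>>C[N:8](C)[O:5][C:2](c1ccco1)=[C:6]=[CH2:9]`. As drawn, from left to right, this step is a [2,3] shift of propargylamine N-oxides to O-allenyl hydroxylamines. In the reactant, O5 is bonded to N8 alone, and C2 has only C6 and the furan carbon as neighbours. C2-O5 forms, joining the oxygen to the alkyne carbon that bears the furan ring. C9-N8 breaks, detaching the nitrogen from the methylene carbon. C2-C6 drops to a double bond, and C6-C9 rises to a double bond. The product `[CH2:9]=[C:6]=[C:2]([O:5][N:8](C)C)c1ccco1` is new in its allene unit, running from C2 through C6 to a terminal methylene at C9. C2 now bears the furan ring and O5, and both formal charges are gone. Both barriers are electronic energies in the gas phase, counted from the reactant at its lowest located minimum, on geometries from B3LYP-D3(BJ)/def2-SVP. This step's barrier is 15.5 kcal/mol at B3LYP/def2-SVP and 14.3 kcal/mol at B3LYP-D3(BJ)/def2-SVP: it moves by -1.2 kcal/mol. Among the 36 steps of its class computed alike the median move is 0.0 kcal/mol; between -1.3 kcal/mol and +0.3 kcal/mol lie eight of ten: this step lies inside that span. The class's median move is small, 0.0 kcal/mol, so it is the allowance that counts; for a next step computed alike, put the B3LYP-D3(BJ)/def2-SVP barrier at the B3LYP/def2-SVP barrier plus the class's median, allowance 1.3 kcal/mol: among the steps counted the allowance covered eight of ten or more. With nothing added this step's barrier at B3LYP/def2-SVP lies 1.2 kcal/mol from the one at B3LYP-D3(BJ)/def2-SVP; the class's median brings it to 15.5 kcal/mol, which is 1.2 kcal/mol off: within the allowance. This step is itself among the 36 steps counted. On the same geometries the more reliable ωB97M-V/def2-TZVP gives this step a barrier of 24.5 kcal/mol.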